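`CC1([C:4](=[NH2+])[NH:1][O-:9])CC1`

At the saddle point the reacting atoms N1, C4 and O9 form a ring of three atoms. What has to happen for that ring to appear? In the reactant `CC1([C:4](=[NH2+])[NH:1][O-:9])CC1` the carbon C4 is bonded to N1, and N1 is bonded to O9, which bears a formal negative charge. C4 also holds a double bond to a positively charged amino nitrogen and a single bond to the methyl-substituted cyclopropane carbon. O9 and C4 are both neighbours of N1 and have no bond to each other.

Which bond is new? In the product `CC1([C:4]2(N)[O:9][NH:1]2)CC1` the bond C4-O9 forms. The formal charges are gone, the outer nitrogen is drawn as a plain amino group on C4, and the cyclopropane ring with its methyl group stands untouched. The whole change reads `CC1([C:4](=[NH2+])[NH:1][O-:9])CC1>>CC1([C:4]2(N)[O:9][NH:1]2)CC1`.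

How is the height of this step to be counted? The saddle point and the minima on both sides were optimised once, and every other level is a single point on those structures. For what comes next, energies are given in electronic energy at B3LYP-D3(BJ)/def2-SVP in the gas phase, unless something else is named, and a barrier is counted from the minimum at the reactant end of the path.

How high is the climb at the level of the geometries themselves? The calculation gives a barrier of 33.7 kcal/mol in electronic energy above the minimum at the reactant end of the path at B3LYP-D3(BJ)/def2-SVP in the gas phase. Across the step it gives a reaction energy in electronic energy between the minima at the two ends of the path at B3LYP-D3(BJ)/def2-SVP in the gas phase that comes to 6.5 kcal/mol.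

What does the same name without its dispersion term give? Here the calculation gives a barrier of 33.8 kcal/mol in electronic energy above the minimum at the reactant end of the path at B3LYP/def2-SVP//B3LYP-D3(BJ)/def2-SVP in the gas phase. As for the shift, in electronic energy in the gas phase, the change from B3LYP-D3(BJ)/def2-SVP to B3LYP/def2-SVP//B3LYP-D3(BJ)/def2-SVP moves the barrier, counted from the minimum at the reactant end of the path, by 0.1 kcal/mol, which counts as about the same. Between the two ends, the calculation finds a reaction energy in electronic energy between the minima at the two ends of the path at B3LYP/def2-SVP//B3LYP-D3(BJ)/def2-SVP in the gas phase that comes to 6.0 kcal/mol.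

What does the third level give, which differs in both parts of its name? The calculation gives a barrier of 28.6 kcal/mol in electronic energy above the minimum at the reactant end of the path at ωB97M-V/def2-TZVP//B3LYP-D3(BJ)/def2-SVP in the gas phase. For the two ends of the step it gives a reaction energy in electronic energy between the minima at the two ends of the path at ωB97M-V/def2-TZVP//B3LYP-D3(BJ)/def2-SVP in the gas phase that comes to -1.0 kcal/mol. How does this barrier stand against that of the geometries' own level? According to the calculation, in electronic energy in the gas phase, the change from B3LYP-D3(BJ)/def2-SVP to ωB97M-V/def2-TZVP//B3LYP-D3(BJ)/def2-SVP lowers the barrier, counted from the minimum at the reactant end of the path, by 5.0 kcal/mol.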